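Two bonds have to be made or broken in `C=[CH:2][CH2:9]/[C:3](O)=[N:5]/C>>C=[CH:2][N:5](C)[C:3](O)=[CH2:9]`: C2-N5 forms and C9-C2 breaks. The steps classed with this one are steps that start from one molecule, taken from a public data set and computed anew; they share one pattern of bonds with it: a carbon-nitrogen bond forms, a carbon-carbon bond breaks, a carbon-carbon single bond becomes a double bond and a carbon-nitrogen double bond becomes a single bond. The sorting looks at the changing bonds and at which of them share an atom, at nothing beyond in the molecule; the members hold up to 10 non-hydrogen atoms. The reactant is an open chain built around C3, the carbon that carries a double bond to N5. Besides that bond, C3 bears a hydroxyl group and the methylene carbon C9. N5 bears a methyl group in addition to its bond to C3. C9 holds two hydrogens and links C3 to C2, and C2 is the inner carbon of a vinyl group, with one hydrogen and a double bond to an unlabelled terminal methylene carbon. The attachment of this vinyl group changes from C9 to N5, and it is bound through C2 at both ends of the step. The other two changes take place at C3: C9-C3 rises to a double bond and C3-N5 drops to a single bond. At the saddle point C2, C9, C3 and N5 form a ring of four atoms. In the product N5 bears three carbon groups, namely the vinyl group, the methyl group and C3, while C9 is a terminal methylene carbon double-bonded to C3, which carries the hydroxyl group. The two barriers told here count from the minimum at the reactant end of the path; in this class one molecule passes through the saddle point; all at B3LYP-D3(BJ)/def2-SVP in the gas phase, the geometries and harmonic frequencies too. A barrier with zero-point energy is the electronic barrier plus the change in the energy that vibrations retain at absolute zero. In electronic energy the barrier is 70.8 kcal/mol, with zero-point energy 68.8 kcal/mol: this step's correction comes to -2.0 kcal/mol. Four in five of 281 counted steps of the class show a correction from -3.2 kcal/mol to -1.4 kcal/mol, median -2.1 kcal/mol; this step's correction lies inside that range. An estimate for a further step of the class: its electronic barrier with 2.1 kcal/mol taken off, give or take 1.1 kcal/mol; at least four counted steps in five bear that out. 70.8 kcal/mol less 2.1 kcal/mol leaves 68.7 kcal/mol; computed: 68.8 kcal/mol; the gap, 0.1 kcal/mol, lies inside the margin.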